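`CO[B:1](OC)[CH2:2][CH:3]=[CH2:6].CC[CH:7]=[O:4]`

Which of the bonds C6-C7, B1-O4 and C2-B1 have to be made, and which broken, in `CO[B:1](OC)[CH2:2][CH:3]=[CH2:6].CC[CH:7]=[O:4]>>CC[C@H:7]([CH2:6][CH:3]=[CH2:2])[O:4][B:1](OC)OC`?

The step drawn here, read from left to right, is an allylboration of an aldehyde.

What does each molecule bring to the step? On the boron side stands `[CH2:6]=[CH:3][CH2:2][B:1](OC)OC`: B1 bears two methoxy groups and is bonded through C2 to a three-carbon chain, whose other end is the terminal methylene C6, joined to C3 by a double bond. On the other side stands `CC[CH:7]=[O:4]`, propanal, whose carbonyl group is made up of C7 and O4, with an ethyl group on C7.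

Which bonds are new on the right, and which are gone? C6-C7 forms between the terminal methylene of the chain and the carbonyl carbon. B1-O4 forms between boron and the carbonyl oxygen. C2-B1 breaks, and that takes boron off the chain.

What happens to the double bonds? O4-C7 drops to a single bond. C6-C3 drops to a single bond, and C3-C2 rises to a double bond.

What stands on the product side? One molecule, `[CH2:2]=[CH:3][CH2:6][C@@H:7](CC)[O:4][B:1](OC)OC`. B1 in it bears three oxygen atoms, O4 among them. C7 is a stereocentre, drawn with one configuration. C2 is the terminal methylene of the chain on this side.

Everything here is at B3LYP-D3(BJ)/def2-SVP in the gas phase, the geometries and harmonic frequencies too; throughout this class two molecules become one; both reaction energies are taken between the separate, relaxed molecules of the two sides, the reactant side's energy being taken off the product side's; 298.15 K, every species an ideal gas at 1 atm.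

This step's reaction energy: -44.4 kcal/mol in electronic energy, -27.7 kcal/mol in free energy; the correction is +16.7 kcal/mol.

The entropy term alone comes to +13.3 kcal/mol: the product is one molecule where two moved and turned freely, and that motion is now vibration; the remaining +3.4 kcal/mol of the correction comes from zero-point energy and thermal enthalpy.

Over 22,021 computed steps of every class in which two molecules become one (up to 28 non-hydrogen atoms), the median of the corrections is +18.1 kcal/mol and four in five fall between +16.1 kcal/mol and +19.7 kcal/mol; without a class to go by, the estimate is the electronic reaction energy plus 18.1 kcal/mol, give or take 2.0 kcal/mol. That count is mostly of cycloadditions, though, and a whole class of any kind can lie outside its margin, often at about 15 kcal/mol.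

+16.9 kcal/mol is the median correction of 98 counted steps of this one class; four in five of them lie from +15.9 kcal/mol to +18.5 kcal/mol; this step's own correction lies inside that range.

With the class known, add 16.9 kcal/mol to a further step's electronic reaction energy to get the one in free energy, with a margin of 1.6 kcal/mol, that range's farthest reach from its median; a margin here is on the correction alone, not on the reaction energy's own accuracy.

Worked on this step, the rule by the count of molecules gives -26.3 kcal/mol; computed: -27.7 kcal/mol; 1.4 kcal/mol apart, inside the count's margin of 2.0 kcal/mol.

With the class known, -44.4 kcal/mol plus 16.9 kcal/mol comes to -27.5 kcal/mol, which leaves 0.2 kcal/mol to the computed -27.7 kcal/mol, inside the class's margin of 1.6 kcal/mol; on this step the class's rule is the closer of the two.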